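`[CH:4]#[N+:3][O-:2].CC[C:6](C)=[S:5]>>CC[C@@:6]1(C)[O:2][N:3]=[CH:4][S:5]1`

`C=C[C:4]#[N+:3][O-:2].CC[C:6](C)=[S:5]>>C=C[C:4]1=[N:3][O:2][C@:6](C)(CC)[S:5]1`

The two reactions drawn here belong to one class: read from left to right, each is a 1,3-dipolar cycloaddition of a nitrile oxide to a thiocarbonyl group.

Common to the hydrogen member and the vinyl member is the thioketone, whose thiocarbonyl carbon C6 carries a methyl and an ethyl group and is double-bonded to the sulfur S5. The other partner in each is a nitrile oxide, a chain of C4, N3 and O2 with C4 triple-bonded to N3; N3 bears the formal positive charge and O2 the formal negative charge. In each member two bonds form, C4-S5 and O2-C6. S5-C6 drops to a single bond, and C4-N3, triple as drawn in the reactant, stands as a double bond in the product. The drawings show no bond that breaks outright, and no atom leaves. The members differ in one group, the substituent on C4: a hydrogen atom in the hydrogen member, a vinyl group in the vinyl member. That group sits directly on a reacting atom, the one that acquires the new bond to S5. Each product is a five-membered ring running C6, O2, N3, C4, S5 and back to C6. C6 keeps its methyl and ethyl groups and is drawn as a stereocentre, and C4 keeps its hydrogen atom or its vinyl group.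

A gap is called only where it is larger than 1.0 kcal/mol; the barriers are told in electronic energy, in the gas phase; each structure is the one optimised at B3LYP-D3(BJ)/def2-SVP, whatever the level of its energy; both members' barriers are counted from the separated molecules. At M06-2X/def2-TZVP, the hydrogen member has a barrier of 7.5 kcal/mol and the vinyl member one of 5.6 kcal/mol; between the two lies a gap of 1.9 kcal/mol, the vinyl member being the lower. At ωB97M-V/def2-TZVP one finds a barrier of 5.7 kcal/mol for the hydrogen member and of 3.2 kcal/mol for the vinyl member; between the two lies a gap of 2.5 kcal/mol, the vinyl member being the lower. Going from M06-2X/def2-TZVP to ωB97M-V/def2-TZVP, the barrier of the hydrogen member moves by -1.8 kcal/mol, that of the vinyl member by -2.4 kcal/mol; the gap between the two, counted as the vinyl member's barrier less the hydrogen member's, changes from -1.9 kcal/mol to -2.5 kcal/mol, by 0.6 kcal/mol. Across 50 counted pairs of 46 reactions in this class, 2.2 kcal/mol is the median size of a barrier's move and 0.3 kcal/mol that of a gap's; eight of ten gaps move by 0.7 kcal/mol or less; among the 31 pairs with a called gap at M06-2X/def2-TZVP the order is the same at ωB97M-V/def2-TZVP for 31, the other way round for none and too close to call for none; this pair is among those counted. As for a further pair of this class, the estimate of the gap at ωB97M-V/def2-TZVP is the gap at M06-2X/def2-TZVP, to within 0.7 kcal/mol in eight cases of ten; a single barrier is another matter: its median move, 2.2 kcal/mol, is at least twice the gap's, 0.3 kcal/mol; how true either level is lies outside these numbers. This pair's gap moves by 0.6 kcal/mol, within the 0.7 kcal/mol that eight of ten keep; the order of the two holds, with the vinyl member the lower at M06-2X/def2-TZVP as at ωB97M-V/def2-TZVP.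

How often such an estimate holds was counted on some computed cases of the class; for further cases it may hold less often.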